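Bonds to make and break, by label, in `C[C:8](=[CH2:7])/[CH:6]=[CH:4]\[CH:10]=[CH:5]/[CH2:2]C>>C/[C:8]([CH3:7])=[CH:6]/[CH:4]=[CH:10]\[CH:5]=[CH:2]\C`: H2-C7 forms and H2-C2 breaks. As drawn, from left to right, this step is a [1,7]-sigmatropic hydrogen shift.

Reactant first, read along its open chain. C7 is a terminal methylene carbon, double-bonded to C8. C8 carries a methyl group and is single-bonded to C6. From there the chain runs on: C6 double to C4, C4 single to C10, C10 double to C5, C5 single to C2. So C7, C8, C6, C4, C10 and C5 make up a conjugated triene: three carbon-carbon double bonds with two single bonds between them. C2 stands outside the triene as a saturated carbon. It bears H2, another hydrogen and a methyl group, which makes the end of the chain an ethyl group on C5.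

Count the path from C2 through C5, C10, C4, C6 and C8 to C7: seven carbons, with C2 and C7 as its two ends. H2 is the one hydrogen that changes partner, from C2 to C7.

The double bonds of the chain change in the same step. C8-C7 drops to a single bond, C6-C8 rises to a double bond, C4-C6 drops to a single bond, C10-C4 rises to a double bond, C5-C10 drops to a single bond, and C2-C5 rises to a double bond.

Reactant and product are isomers on the same carbon chain. New in the product: C7 is now a methyl group, so C8 bears two methyl groups, and C2 bears one hydrogen and its methyl group.

Counted from the reactant at its lowest located minimum; in this class one molecule passes through the saddle point; all at B3LYP-D3(BJ)/def2-SVP in the gas phase, the geometries and harmonic frequencies too. Vibrations keep half a quantum each even at absolute zero: the zero-point energy; its change on the way to the saddle point goes into the barrier. A correction of -3.5 kcal/mol leads from 19.0 kcal/mol in electronic energy to 15.5 kcal/mol with zero-point energy. Four in five of 333 counted reactions of the class show a correction from -3.0 kcal/mol to -2.2 kcal/mol, median -2.6 kcal/mol. What to try on a further reaction of the class: take off 2.6 kcal/mol, allow a margin of 0.4 kcal/mol; at least four cases in five stayed inside that. For this reaction the median correction gives 16.4 kcal/mol, the computed barrier 15.5 kcal/mol: a gap of 0.9 kcal/mol, outside the margin.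

How often such an estimate holds was counted on some computed cases of the class; for further cases it may hold less often.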